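Draw the two partners side by side. The aldehyde `[O:7]=[CH:6]Cc1c(F)c(F)c(F)c(F)c1F` has a benzyl arm with five ring fluorines on its carbonyl carbon, C6. The diene `[CH2:8]=[CH:2]/[CH:4]=[CH:5]/C(F)(F)F` has a bare methylene end, C8, and a trifluoromethyl group on its other end, C5. In the second diene, `[CH2:8]=[CH:2]/[CH:4]=[CH:5]/C`, a methyl group stands on C5, and everything else stays as it was. The whole reaction as drawn is `FC(F)(F)/[CH:5]=[CH:4]/[CH:2]=[CH2:8].Fc1c(F)c(F)c(C[CH:6]=[O:7])c(F)c1F>>Fc1c(F)c(F)c(C[C@@H:6]2[CH2:8][CH:2]=[CH:4][C@@H:5](C(F)(F)F)[O:7]2)c(F)c1F`. C8-C6 forms and C5-O7 forms, C6-O7, C2-C8 and C4-C5 drop to single bonds, C2-C4 rises to a double bond, and a ring of six atoms closes. The changed group sits right on an atom that gains a new bond.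

From these structures the forecaster reasoned that the aldehyde was only a moderate acceptor. The diene would then have to do the giving, with electrons passing into the carbonyl. A methyl group on C5 should make the diene a better donor. A trifluoromethyl group should pull density out of the diene and make it a worse donor. The forecaster argued that this mismatch with a weak acceptor would be costly. The forecaster assumed that the electronic effect would outweigh any difference in size between the two groups. It concluded that the methyl member should have the lower barrier, by a clear gap.

What follows is electronic energy at ωB97M-V/def2-TZVP on geometries from B3LYP-D3(BJ)/def2-SVP in the gas phase, with each barrier counted from the separated molecules, wherever nothing else is named. Each member's transition state is the exo one; the endo paths are not compared here. The blind forecast that the methyl member would have the lower barrier holds: the barrier in electronic energy above the separated molecules at ωB97M-V/def2-TZVP//B3LYP-D3(BJ)/def2-SVP in the gas phase for the trifluoromethyl member, 26.7 kcal/mol, is higher than that for the methyl member, 23.3 kcal/mol. As to the size of the difference, the blind forecast of 4.0 kcal/mol for the gap by which the methyl member would lie below the other, both barriers taken in electronic energy above the separated molecules at ωB97M-V/def2-TZVP//B3LYP-D3(BJ)/def2-SVP in the gas phase, came out 0.6 kcal/mol too large, which counts as a hit. Put as a single difference, the barrier in electronic energy above the separated molecules at ωB97M-V/def2-TZVP//B3LYP-D3(BJ)/def2-SVP in the gas phase of the trifluoromethyl member lies 3.4 kcal/mol above that of the methyl member.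

Now to each transition state. Charges are IAO charges and bond orders are Wiberg bond orders in the IAO basis, at B3LYP-D3(BJ)/def2-SVP. The changed group stands on C5, and that carbon is the atom to read next. The charge on C5 at the transition state of the methyl member, 0.04 e, is more positive than that at the transition state of the trifluoromethyl member, -0.04 e. The other end of the forming C5-O7 bond is O7. The optimised structures have a charge of -0.45 e on O7 at the transition state of the methyl member and a charge of -0.43 e on O7 at the transition state of the trifluoromethyl member.

The bare end of the diene, C8, and the carbonyl carbon, C6, share the other new bond, C8-C6. For these atoms and for how evenly the bonds change, the two members are about the same in the mean share of their change in bond order that the two forming bonds have made, the charge on C8, the charge on C6 and the synchronicity, all at the transition state.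

The step ends at the closed ring. The reaction energy in electronic energy between the separate, relaxed molecules of the two sides at ωB97M-V/def2-TZVP//B3LYP-D3(BJ)/def2-SVP in the gas phase for the methyl member, -29.7 kcal/mol, and that for the trifluoromethyl member, -30.1 kcal/mol, are about the same. For a second look at the two barriers, the barrier in electronic energy above the separated molecules at B3LYP-D3(BJ)/def2-SVP in the gas phase for the trifluoromethyl member, 19.6 kcal/mol, is higher than that for the methyl member, 17.6 kcal/mol.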